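`COC[C@H:1](C)[C:2](=O)[N:7]=[N+:4]=[N-:9]`

C1 carries a hydrogen, a methyl group and a methoxymethyl group, and it is a stereocentre. Next to it stands C2, the carbonyl carbon, and on C2 sits the chain of three nitrogens N7, N4 and N9, with a formal positive charge on N4 and a formal negative charge on N9. The step as drawn is `COC[C@H:1](C)[C:2](=O)[N:7]=[N+:4]=[N-:9]>>COC[C@H:1](C)[N:7]=[C:2]=O.[N:4]#[N:9]`.

The step drawn here, read from left to right, is a Curtius rearrangement.

Which bonds change? C1 leaves C2 for N7: C1-N7 forms, and C1-C2 breaks. N7-N4 breaks as well, and N4 and N9 depart as `[N:4]#[N:9]`. C2-N7 rises to a double bond, and N4-N9 rises to a triple bond. One bond forms and two break.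

The saddle point of this step and the minima on both sides were optimised at B3LYP-D3(BJ)/def2-SVP, and every other level here is a single point on those geometries. Two questions are open. How high is the saddle point above `COC[C@H](C)C(=O)N=[N+]=[N-]`, and how far does that number differ from one level to the next?

What follows is electronic energy at B3LYP-D3(BJ)/def2-SVP in the gas phase wherever nothing else is named, with each barrier counted from the reactant at its lowest located minimum. The calculation gives this step a barrier in electronic energy above the reactant at its lowest located minimum at B3LYP-D3(BJ)/def2-SVP in the gas phase that comes to 35.7 kcal/mol. And the two sides of the reaction? Between `COC[C@H](C)C(=O)N=[N+]=[N-]` and the pair `COC[C@H](C)N=C=O` and `N#N`, the calculation finds a reaction energy in electronic energy between the separate, relaxed molecules of the two sides at B3LYP-D3(BJ)/def2-SVP in the gas phase that comes to -46.1 kcal/mol.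

What comes out at PBE0-D3(BJ)/def2-SVP, a level with the basis set of the geometry's own level? Single points on those geometries yield a barrier in electronic energy above the reactant at its lowest located minimum at PBE0-D3(BJ)/def2-SVP//B3LYP-D3(BJ)/def2-SVP in the gas phase that comes to 41.1 kcal/mol. For the two sides they yield a reaction energy in electronic energy between the separate, relaxed molecules of the two sides at PBE0-D3(BJ)/def2-SVP//B3LYP-D3(BJ)/def2-SVP in the gas phase that comes to -41.7 kcal/mol. Set against B3LYP-D3(BJ)/def2-SVP, PBE0-D3(BJ)/def2-SVP//B3LYP-D3(BJ)/def2-SVP raises the barrier, counted from the reactant at its lowest located minimum, by 5.4 kcal/mol, both in electronic energy in the gas phase.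

The remaining level, M06-2X/6-31G(d), carries another basis set. What does it give for the saddle point? Here the step has a barrier in electronic energy above the reactant at its lowest located minimum at M06-2X/6-31G(d)//B3LYP-D3(BJ)/def2-SVP in the gas phase that comes to 32.5 kcal/mol. The two sides stand at a reaction energy in electronic energy between the separate, relaxed molecules of the two sides at M06-2X/6-31G(d)//B3LYP-D3(BJ)/def2-SVP in the gas phase that comes to -51.6 kcal/mol. Set against B3LYP-D3(BJ)/def2-SVP, M06-2X/6-31G(d)//B3LYP-D3(BJ)/def2-SVP lowers the barrier, counted from the reactant at its lowest located minimum, by 3.2 kcal/mol, both in electronic energy in the gas phase.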